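`[CH:8]#[N+:3][S-:2].C[C:1](C)=[CH:9]C=O>>C[C:1]1(C)[CH:8]=[N:3][S:2][C@@H:9]1C=O`

`[CH:8]#[N+:3][S-:2].C[C:1](C)=[CH:9]c1ccccc1>>C[C:1]1(C)[CH:8]=[N:3][S:2][C@@H:9]1c1ccccc1`

Each of the two reactions drawn here, read from left to right, is a 1,3-dipolar cycloaddition of a nitrile sulfide to an alkene.

The one change between the two structures is the group on C9: a formyl group in the formyl member, a phenyl ring in the phenyl member. Everything else is shared. The nitrile sulfide is the same molecule in both: C8 carries one hydrogen and is triple-bonded to N3, N3 carries the formal positive charge, and S2, bonded to N3, carries the formal negative charge. The alkene has its double bond between C1 and C9. C1 carries two methyl groups, and C9 carries one hydrogen plus the changed group. In both members two bonds form, C8-C1 and S2-C9, and no bond breaks outright. C8-N3 becomes a double bond, and C1-C9 drops to a single bond. The changed group sits directly on C9, an atom that gains a bond. Each product is a neutral five-membered ring of three carbons, one nitrogen and one sulfur. The ring runs C1, C8, N3, S2, C9 and back to C1, with the two methyl groups on C1 and the formyl group or the phenyl ring on C9.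

The numbers compared are electronic energies in the gas phase; both levels are asked on one set of geometries, optimised at B3LYP-D3(BJ)/def2-SVP; at 1.0 kcal/mol or less a gap counts as too close to call; either member's barrier starts from the separated molecules.

At B3LYP-D3(BJ)/def2-SVP the calculation gives 4.2 kcal/mol for the formyl member and 6.1 kcal/mol for the phenyl member; the formyl member's is the lower by 1.9 kcal/mol.

At B3LYP-D3(BJ)/def2-TZVP one finds a barrier of 6.3 kcal/mol for the formyl member and of 8.4 kcal/mol for the phenyl member; the formyl member's is the lower by 2.1 kcal/mol.

The formyl member's barrier moves by +2.1 kcal/mol from B3LYP-D3(BJ)/def2-SVP to B3LYP-D3(BJ)/def2-TZVP, the phenyl member's by +2.3 kcal/mol; the gap, the phenyl member's barrier less the formyl member's, goes from +1.9 kcal/mol to +2.1 kcal/mol: a move of 0.2 kcal/mol.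

Over 522 counted pairs, made of 364 reactions of this class, the median size of a barrier's move is 2.7 kcal/mol, that of a gap's move 0.4 kcal/mol; 0.8 kcal/mol or less holds for eight of ten gaps; the order that is called at B3LYP-D3(BJ)/def2-SVP, in 284 pairs, stands at B3LYP-D3(BJ)/def2-TZVP in 254, is turned round in none and is too close to call in 30; this pair is among those counted.

With a further pair of the class in view, the gap at B3LYP-D3(BJ)/def2-TZVP is estimated as the gap at B3LYP-D3(BJ)/def2-SVP, plus or minus 0.8 kcal/mol in eight cases of ten; a single barrier is another matter: its median move, 2.7 kcal/mol, is at least twice the gap's, 0.4 kcal/mol; none of these numbers says how accurate either level is.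

Worked on this pair: a move of 0.2 kcal/mol, within the 0.8 kcal/mol that eight of ten keep; the formyl member has the lower barrier at B3LYP-D3(BJ)/def2-SVP and at B3LYP-D3(BJ)/def2-TZVP alike: the order holds.

How often such an estimate holds was counted on some computed cases of the class; for further cases it may hold less often.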